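Bonds to make and break, straight off the drawing: `Cl[C:1]#[N+:3][O-:9].COC[C:6](C(=O)OC)=[CH2:4]>>COC[C@@:6]1(C(=O)OC)[O:9][N:3]=[C:1](Cl)[CH2:4]1`. As drawn, from left to right, this step is a 1,3-dipolar cycloaddition of a nitrile oxide to an alkene. The two bonds that form are C1-C4 and O9-C6. In the same step C4-C6 drops to a single bond, and C1-N3, a triple bond in the drawing, ends as a double bond. The nitrile oxide `[O-:9][N+:3]#[C:1]Cl` has C1, N3 and O9 in a row, with a chlorine on C1; N3 carries the formal plus charge and O9 the formal minus charge. The alkene `[CH2:4]=[C:6](COC)C(=O)OC` has its double bond between C4, a methylene end, and C6. C6 bears two groups: a methoxymethyl group and a methyl ester group, the latter attached through its carbonyl carbon. The product `COC[C@:6]1(C(=O)OC)[CH2:4][C:1](Cl)=[N:3][O:9]1` has no formal charges, and its five-membered ring runs from C6 through O9, N3, C1 and C4 back to C6. C6 is drawn as a stereocentre with one configuration. No structure was relaxed in a solvent model: each such model acts on the gas-phase geometries as they are; each barrier stands above the separated molecules; the level is B3LYP-D3(BJ)/def2-SVP throughout, and the kind of energy is electronic. The barrier of this step is 2.2 kcal/mol in the gas phase, 3.1 kcal/mol in a conductor-like polarizable continuum model of acetonitrile; the shift with the change of medium is +0.9 kcal/mol. With 1,540 steps of this class counted, the shift of the barrier has +1.6 kcal/mol as its median and +0.8 kcal/mol to +3.0 kcal/mol as the span of eight in ten; this step, itself counted, lies within that span. As for a further step of this class, the estimate of the barrier in the conductor-like model of acetonitrile is the value in the gas phase plus 1.6 kcal/mol, in most cases within 1.4 kcal/mol, the span's greatest distance from the median; what the margin covers is the shift's spread among the counted steps, not a model's error; more than half of the median shift is margin here (1.4 kcal/mol of 1.6 kcal/mol): the direction carries to a further step, the size much less so. Worked through for this step, 2.2 kcal/mol plus 1.6 kcal/mol equals 3.8 kcal/mol; the barrier computed in the conductor-like model of acetonitrile is 3.1 kcal/mol; the gap, 0.7 kcal/mol, lies inside the margin; the barrier in the gas phase, left as it is, lies 0.9 kcal/mol from the value computed in the conductor-like model of acetonitrile.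

How often such an estimate holds was counted on some computed cases of the class; for further cases it may hold less often.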